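`COc1cccc[c:3]1[O:8]/[C:7](C)=[N:6]/C>>COc1cccc[c:3]1[N:6](C)[C:7](C)=[O:8]`

`CCC(=O)c1cccc[c:3]1[O:8]/[C:7](C)=[N:6]/C>>CCC(=O)c1cccc[c:3]1[N:6](C)[C:7](C)=[O:8]`

As drawn, from left to right, either reaction is a Chapman rearrangement.

In both reactions the same four atoms react: C3, a carbon of a benzene ring; O8, the oxygen bonded to C3; C7, the carbon bonded to O8, which also bears a methyl group; and N6, which is doubly bonded to C7 and bears a methyl group of its own. Each reactant is an aryl imidate, with the ring attached through O8. As drawn, C3-N6 forms and C3-O8 breaks. In the same step, O8-C7 rises to a double bond and C7-N6 drops to a single bond.

The one group that is changed sits on the ring carbon next to C3. The methoxy member carries a methoxy group there, bonded through its oxygen; the propanoyl member carries a propanoyl group, bonded through its carbonyl carbon. That ring carbon neither gains nor loses a bond, and the atoms of the group stand outside the four reacting atoms.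

Each product is a tertiary amide: N6 bears the ring through C3, its methyl group and C7, and C7 bears O8 as a carbonyl oxygen along with its methyl group. In the products, the methoxy group and the propanoyl group stand on the ring carbon that held them in the reactants.

A barrier means, for both members, the height above the reactant at its lowest located minimum; all barriers here are electronic energies in the gas phase; one set of geometries, from B3LYP-D3(BJ)/def2-SVP, serves both levels; which barrier is the lower is said only for gaps over 1.0 kcal/mol.

At M06-2X/def2-TZVP the barrier is 45.1 kcal/mol for the methoxy member and 36.6 kcal/mol for the propanoyl member; between the two lies a gap of 8.5 kcal/mol, the propanoyl member being the lower.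

At ωB97M-V/def2-TZVP the calculation gives 42.3 kcal/mol for the methoxy member and 34.4 kcal/mol for the propanoyl member, a gap of 7.9 kcal/mol with the propanoyl member as the lower.

With the change of level the methoxy member's barrier moves by -2.8 kcal/mol and the propanoyl member's by -2.2 kcal/mol; taken as the propanoyl member's barrier less the methoxy member's, the gap is -8.5 kcal/mol at M06-2X/def2-TZVP and -7.9 kcal/mol at ωB97M-V/def2-TZVP, a move of 0.6 kcal/mol.

With 178 pairs of 132 reactions of this class counted, by size, the median move is 3.0 kcal/mol for a barrier and 0.3 kcal/mol for a gap, and eight gaps of ten move by 0.5 kcal/mol or less; 97 of the pairs have a gap that is called at M06-2X/def2-TZVP: at ωB97M-V/def2-TZVP the order is kept in 88 of these, turned round in none and too close to call in 9; the count takes in this pair too.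

Turning to a further pair of the class, the estimate of the gap at ωB97M-V/def2-TZVP is the gap at M06-2X/def2-TZVP, to within 0.5 kcal/mol in eight cases of ten; the barriers themselves move at least twice as far: 3.0 kcal/mol in the median against 0.3 kcal/mol; how true either level is lies outside these numbers.

The gap of this pair moves by 0.6 kcal/mol, which lies beyond the 0.5 kcal/mol that covers eight cases of ten; and the order stands: the lower barrier is the propanoyl member's at M06-2X/def2-TZVP and at ωB97M-V/def2-TZVP.

How often such an estimate holds was counted on some computed cases of the class; for further cases it may hold less often.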